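`CCC[C:2]1=[C:7](C(=O)OC)[C:4](=[O:6])[C:3](=[O:1])[N:8]1C>>CCC/[C:2]([C:7](C(=O)OC)=[C:4]=[O:6])=[N:8]\C.[C-:3]#[O+:1]`

`COC(=O)[C:7]1=[C:2](c2ccccc2F)[N:8](C)[C:3](=[O:1])[C:4]1=[O:6]>>COC(=O)[C:7](/[C:2](c1ccccc1F)=[N:8]/C)=[C:4]=[O:6].[C-:3]#[O+:1]`

As drawn, from left to right, either reaction is a loss of carbon monoxide from a pyrrole-2,3-dione to an imidoylketene.

The single change between the two structures is the group on C2: the propyl member carries a propyl chain there, and the 2-fluorophenyl member a phenyl ring with fluorine on the ring carbon next to the one bonded to C2. Everything else is common to both molecules. Each reactant is a five-membered ring of one nitrogen and four carbons. N8 carries a methyl group and is bonded to C2 and C3. C2 is double-bonded to C7, which bears the methyl ester and is bonded to C4. C4 carries the ketone oxygen O6, and C3, carrying O1, stands between C4 and N8.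

In both members, N8-C3 breaks and C3-C4 breaks, and no bond forms. C3 departs with O1 as carbon monoxide, and C3-O1 rises to a triple bond. In the open chain that remains, N8-C2 rises to a double bond, C7-C2 drops to a single bond, and C4-C7 rises to a double bond. The varied group stands on C2, which keeps all three of its neighbours, and C2 stands next to N8, one end of the breaking bond N8-C3.

The products are carbon monoxide and, for each member, an open-chain imidoylketene. In it, C4 and O6 make up the ketene end on C7, which keeps the methyl ester, and C2 carries the varied group and the imine nitrogen N8 with its methyl group.

Gaps of 1.0 kcal/mol or less are left uncalled; each structure is the one optimised at B3LYP-D3(BJ)/def2-SVP, whatever the level of its energy; every barrier below is an electronic energy in the gas phase; the zero of both barriers is the reactant at its lowest located minimum.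

The propyl member comes to a barrier of 48.0 kcal/mol at B3LYP/def2-SVP, the 2-fluorophenyl member to one of 46.3 kcal/mol; the 2-fluorophenyl member's is the lower by 1.7 kcal/mol.

At B3LYP-D3(BJ)/def2-SVP the barrier is 48.4 kcal/mol for the propyl member and 45.4 kcal/mol for the 2-fluorophenyl member; the gap is 3.0 kcal/mol, and the lower barrier is the 2-fluorophenyl member's.

The barriers move by +0.4 kcal/mol for the propyl member and by -0.9 kcal/mol for the 2-fluorophenyl member between B3LYP/def2-SVP and B3LYP-D3(BJ)/def2-SVP; with its sign, as the 2-fluorophenyl member's barrier less the propyl member's, the gap reads -1.7 kcal/mol and then -3.0 kcal/mol: a move of 1.3 kcal/mol.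

Taking the counted pairs of the class together, 202 pairs of 139 reactions, a barrier's move has a median size of 0.6 kcal/mol, a gap's move one of 0.2 kcal/mol, and eight of ten gaps move by no more than 0.3 kcal/mol; among the 143 pairs with a called gap at B3LYP/def2-SVP the order is the same at B3LYP-D3(BJ)/def2-SVP for 136, the other way round for none and too close to call for 7; this pair is among those counted.

When a further pair of the class is taken up, what the gap is at B3LYP/def2-SVP serves as the estimate at B3LYP-D3(BJ)/def2-SVP, and 0.3 kcal/mol is what eight of ten keep within; a single barrier is another matter: its median move, 0.6 kcal/mol, is at least twice the gap's, 0.2 kcal/mol; these numbers are on the change of level alone, not on how true either level is.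

This pair's gap moves by 1.3 kcal/mol, beyond the 0.3 kcal/mol that eight of ten keep; the 2-fluorophenyl member has the lower barrier at B3LYP/def2-SVP and at B3LYP-D3(BJ)/def2-SVP alike: the order holds.

How often such an estimate holds was counted on some computed cases of the class; for further cases it may hold less often.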